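`C[Si](C)(C)CC[C@@:2]1([O:8]C)[N:7]=[N:1]1`

On the carbon that reacts, C2, I read three things: a methoxy group bound through O8, a chain of two methylene groups ending in a trimethylsilyl group, and the two nitrogens N7 and N1: `C[Si](C)(C)CC[C@@:2]1([O:8]C)[N:7]=[N:1]1>>C[Si](C)(C)CC[C:2][O:8]C.[N:7]#[N:1]`.

As drawn, from left to right, this step is a loss of dinitrogen from a diazirine to a carbene.

The left side is a single molecule built around a three-membered ring of one carbon and two nitrogens. N7 and N1 are joined to each other by a double bond in that ring, and each has C2 as its only other neighbour. C2 has four neighbours and bears no hydrogen. The right side is two separate molecules. One is the carbene, where C2 has two neighbours, O8 and the methylene carbon of the chain, and bears no hydrogen. The other is dinitrogen, a free molecule of N7 and N1 joined by a triple bond. The two bonds that break are C2-N7 and C2-N1. No new connection between atoms appears on the right side: the N7-N1 link is there on both sides, drawn double on the left and triple on the right. No formal charge is drawn on any atom of the three molecules.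

By reaction energy is meant the difference between the separate, relaxed molecules of the two sides; the comparison is of electronic energies in the gas phase; only the level of the energy changes: the geometries are those of B3LYP-D3(BJ)/def2-SVP. This step's reaction energy is 5.6 kcal/mol at B3LYP-D3(BJ)/def2-SVP and -3.1 kcal/mol at B3LYP-D3(BJ)/def2-TZVP; the shift is -8.7 kcal/mol; the reaction energy's sign turns between the two levels. For this class (107 counted steps), shifts run from -8.5 kcal/mol to -7.2 kcal/mol in eight cases of ten, with a median of -7.9 kcal/mol; among those counted, this step lies under that span. For a further step in this class, take 7.9 kcal/mol off its reaction energy at B3LYP-D3(BJ)/def2-SVP to estimate the one at B3LYP-D3(BJ)/def2-TZVP, usually to within 0.7 kcal/mol (how far the span above reaches from its median); what the margin covers is the shift's spread among the counted steps, not the error of either level. Worked on this step, 5.6 kcal/mol less 7.9 kcal/mol makes -2.3 kcal/mol; the calculation at B3LYP-D3(BJ)/def2-TZVP has -3.1 kcal/mol, 0.8 kcal/mol away, outside the margin.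

How often such an estimate holds was counted on some computed cases of the class; for further cases it may hold less often.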